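`COC(=O)C[C:4](=O)[O:8]/[C:9](C)=[CH:5]\[C:6](C(F)(F)F)=[O:1]>>COC(=O)C[C:4](=O)[O:1]/[C:6](C(F)(F)F)=[CH:5]\[C:9](C)=[O:8]`

`C/[C:9](=[CH:5]/[C:6](C(F)(F)F)=[O:1])[O:8][C:4](=O)c1ccccc1F>>C[C:9](/[CH:5]=[C:6](/C(F)(F)F)[O:1][C:4](=O)c1ccccc1F)=[O:8]`

The two reactions drawn here belong to one class: read from left to right, each is a 1,5-shift of an acyl group between the two oxygens of an enol ester of a 1,3-dicarbonyl compound.

One thing differs between the two structures: the group on C4, a (methoxycarbonyl)methyl group in the (methoxycarbonyl)methyl member and a 2-fluorophenyl ring in the 2-fluorophenyl member. Everything else in the drawings is shared. Each reactant is an enol ester: the acyl carbon C4 carries its own carbonyl oxygen and a single bond to O8, and O8 sits on C9. C9 also carries a methyl group and is double-bonded to C5, a carbon with one hydrogen. C5 is joined to C6, which bears a trifluoromethyl group and the carbonyl oxygen O1. Bond changes, same for both members: O1-C4 forms and O8-C4 breaks. C6-C5 rises to a double bond, and so does C9-O8; O1-C6 drops to a single bond, and so does C5-C9. Worth noting where the varied group sits: directly on C4, the atom that gains one bond and loses another. In the (methoxycarbonyl)methyl member a methylene carbon is attached to C4, and that methylene carries the methyl ester; in the 2-fluorophenyl member a ring carbon is attached to C4, with the fluorine on the ring carbon next to it. Each product is again an enol ester, this time through O1: C6 holds O1 and the trifluoromethyl group and is double-bonded to C5, while C9 keeps its methyl group and is now a ketone carbon with O8.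

For either member a barrier is the height above the reactant at its lowest located minimum; the level B3LYP-D3(BJ)/def2-SVP and the gas phase hold for every barrier here; both kinds of energy rest on the geometries computed at B3LYP-D3(BJ)/def2-SVP, and the harmonic frequencies are computed there too; two barriers that lie 1.0 kcal/mol or less apart count as too close to call; zero-point-corrected means that the zero-point energy of the harmonic vibrations is added to the electronic energy.

In electronic energy the calculation gives 12.8 kcal/mol for the (methoxycarbonyl)methyl member and 13.8 kcal/mol for the 2-fluorophenyl member; the gap, 1.0 kcal/mol, is too close to call.

In the zero-point-corrected energy, the (methoxycarbonyl)methyl member has a barrier of 11.9 kcal/mol and the 2-fluorophenyl member one of 13.0 kcal/mol, a gap of 1.1 kcal/mol with the (methoxycarbonyl)methyl member as the lower.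

From electronic energy to the zero-point-corrected energy the (methoxycarbonyl)methyl member's barrier moves by -0.9 kcal/mol and the 2-fluorophenyl member's by -0.8 kcal/mol: the gap (the 2-fluorophenyl member's barrier less the (methoxycarbonyl)methyl member's) goes from +1.0 kcal/mol to +1.1 kcal/mol and so moves by 0.1 kcal/mol.

Over 311 counted pairs, made of 235 reactions of this class, the sizes of the moves have these medians: 0.6 kcal/mol for a barrier, 0.2 kcal/mol for a gap; for eight of ten gaps the move is 0.3 kcal/mol or less; where the gap is called in electronic energy, in 175 pairs, the order holds in the zero-point-corrected energy in 168, turns in none and is too close to call in 7; this pair is one of those counted.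

Where a further pair of the class comes in, the estimate of the gap in the zero-point-corrected energy is the gap in electronic energy, to within 0.3 kcal/mol in eight cases of ten; a barrier by itself moves by 0.6 kcal/mol in the median, at least twice as far as a gap (0.2 kcal/mol); none of these numbers says how accurate the harmonic treatment is.

With 0.1 kcal/mol, the move of this pair's gap lies within the 0.3 kcal/mol that eight of ten keep; and an order that cannot be called in electronic energy is called in the zero-point-corrected energy: the lower barrier is the (methoxycarbonyl)methyl member's.

How often such an estimate holds was counted on some computed cases of the class; for further cases it may hold less often.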